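The bonds to be made in `O=[C:6]=[C:8](F)F.CC(C)C(C)(C)[C:1]#[CH:5]>>CC(C)C(C)(C)[C:1]1=[CH:5][C:8](F)(F)[C:6]1=O` are C8-C5 and C6-C1. C8-C6 is drawn double on the left and single on the right, and C1-C5 is drawn triple on the left and double on the right. The step drawn here, read from left to right, is a [2+2] cycloaddition of a ketene with an alkyne to a cyclobutenone. Partner A is `O=[C:6]=[C:8](F)F`, which bears C6 and C8, and partner B is `[CH:5]#[C:1]C(C)(C)C(C)C`, which bears C1 and C5. In partner A, C6 carries the oxygen and C8 carries two fluorines. In partner B, C5 carries one hydrogen, and C1 carries a quaternary carbon with two methyl groups and an isopropyl group. The new bonds join the carbonyl carbon C6 to the substituted alkyne carbon C1, and the difluorinated carbon C8 to the terminal carbon C5. C6 keeps its oxygen as the ketone group of the product, C8 keeps both fluorines, and C5 keeps its hydrogen.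

Do the two new bonds arise in one stage or in two, and does one of them come further by the saddle point? Which partner gives electrons, and what does it cost to bend each partner into shape? Along the path the bonds change in one stage, and along the path C6-C1 changes before C8-C5.

How long are the two new bonds at the saddle point? The optimised structure has lengths of 2.70 Å for C8-C5 and 1.93 Å for C6-C1 at the transition state. The finished ring has C8-C5 measuring 1.51 Å at the product end of the path and C6-C1 measuring 1.51 Å.

How far has each bond come? In this account, the bond orders are of Wiberg's kind, in the IAO basis and the charges are IAO charges, at B3LYP-D3(BJ)/def2-SVP. The new bonds carry a bond order of 0.09 for C8-C5 at the transition state and a bond order of 0.35 for C6-C1. The old multiple bonds stand at a bond order of 1.47 for C8-C6 and a bond order of 2.43 for C1-C5. The step as a whole shows a synchronicity of 0.42 at the transition state. Where between reactant and product does the saddle point lie? The transition state is early, and the two forming bonds have made 22% of their change in bond order on average at the transition state.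

The direction of electron flow comes from the charges on the two partners: partner B has given up 0.25 e of charge at the transition state, and partner A has taken up 0.25 e of charge at the transition state. From here on, unless the sentence names something else, read every energy as electronic energy with zero-point energy at ωB97M-V/def2-TZVP on geometries from B3LYP-D3(BJ)/def2-SVP in the gas phase and every barrier as measured from the separated molecules. The frontier orbitals enter next: the gap from the HOMO of partner A to the LUMO of partner B at B3LYP-D3(BJ)/def2-SVP, 7.9 eV, is larger than the gap from the HOMO of partner B to the LUMO of partner A at B3LYP-D3(BJ)/def2-SVP, 4.5 eV. What does the bending cost? The electronic distortion energy of partner A at B3LYP-D3(BJ)/def2-SVP in the gas phase, 16.7 kcal/mol, is larger than that of partner B, 3.4 kcal/mol. Against this stands an electronic interaction energy of -18.6 kcal/mol between the two distorted partners at the transition state at B3LYP-D3(BJ)/def2-SVP in the gas phase.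

How high is the climb? The calculation arrives at a barrier that comes to 6.4 kcal/mol in electronic energy with zero-point energy above the separated molecules at ωB97M-V/def2-TZVP//B3LYP-D3(BJ)/def2-SVP in the gas phase. The step ends at a reaction energy of -70.1 kcal/mol in electronic energy with zero-point energy between the separate, relaxed molecules of the two sides at ωB97M-V/def2-TZVP//B3LYP-D3(BJ)/def2-SVP in the gas phase.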